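`CC[N+:8](=[CH2:3])[O-:7].Fc1cccc([C:2]#[CH:5])c1`

Take the ring of five atoms in which the bonds change, C3, N8, O7, C5 and C2, as the reaction draws it: `CC[N+:8](=[CH2:3])[O-:7].Fc1cccc([C:2]#[CH:5])c1>>CC[N:8]1[CH2:3][C:2](c2cccc(F)c2)=[CH:5][O:7]1`.

As drawn, from left to right, this step is a 1,3-dipolar cycloaddition of a nitrone to an alkyne.

Read the left side with care. In `CC[N+:8](=[CH2:3])[O-:7]`, C3 is a methylene end, joined by a double bond to N8; N8 carries the positive charge and an ethyl group, and O7, bonded to N8, carries the negative charge. In `Fc1cccc([C:2]#[CH:5])c1`, C2 and C5 share a triple bond; C2 bears the fluorophenyl ring and C5 bears a hydrogen.

Now the right side, `CC[N:8]1[CH2:3][C:2](c2cccc(F)c2)=[CH:5][O:7]1`. Two new bonds close the ring: C3-C2 and O7-C5. The labels say which end meets which: C3 is bonded to the carbon bearing the fluorophenyl ring, and O7 is bonded to the carbon bearing the hydrogen. C3-N8 drops to a single bond. C2-C5, a triple bond on the left, stands as a double bond on the right, with the fluorophenyl ring still on C2. The ethyl group stays on N8.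

A drawing gives no energy and no timing. A sceptic fixes the terms: unless the sentence names something else, read every energy as electronic energy at B3LYP-D3(BJ)/def2-SVP in the gas phase and every barrier as measured from the complex of the two partners. For the bonds, the bond orders are of Wiberg's kind, in the IAO basis and the charges are IAO charges.

What separates C3 from C2, and O7 from C5, at a point on the way up? 25% of the way along the stretch of the path in which the bonds change, the electronic energy at B3LYP-D3(BJ)/def2-SVP in the gas phase lies 12.3 kcal/mol above the complex of the two partners; C3-C2 measures 2.45 Å (bond order 0.15), O7-C5 measures 2.15 Å (0.21).

How high is the transition state? The calculation finds a barrier of 15.0 kcal/mol at B3LYP-D3(BJ)/def2-SVP in the gas phase, in electronic energy, above the complex of the two partners. Beside it stands a barrier of 18.3 kcal/mol at ωB97M-V/def2-TZVP//B3LYP-D3(BJ)/def2-SVP in the gas phase, in electronic energy, above the complex of the two partners.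

Where does the transition state lie on that stretch? 41% of the stretch of the path in which the bonds change lies before the transition state. And by the other yardstick, the bond changes themselves? Judged by how far the bond changes have come at the transition state, 32% on average (under 40% early, over 60% late), the transition state is early; the per cent of the stretch says where it lies on the way, which is another measure.

Do C3-C2 and O7-C5 change one after the other? Along the path O7-C5 and C3-C2 change together. Can that claim be checked, bond by bond: where is each one half changed? C3-C2 is half changed at 54% of the stretch of the path in which the bonds change, and O7-C5 is half changed at 53% of that stretch. And at the transition state itself, does either bond stand in front? O7-C5 and C3-C2 are about equally far along at the transition state.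

What do C3-C2 and O7-C5 measure on the far side of the transition state? 76% of the way along the stretch of the path in which the bonds change, the electronic energy at B3LYP-D3(BJ)/def2-SVP in the gas phase lies 9.1 kcal/mol below the complex of the two partners; C3-C2 measures 1.81 Å (bond order 0.79), O7-C5 measures 1.60 Å (0.86).

From the point at 76% of that stretch the energy has 35.3 kcal/mol yet to fall to the minimum at the product end of the path.

The step as a whole has a -44.4 kcal/mol reaction energy at B3LYP-D3(BJ)/def2-SVP in the gas phase, in electronic energy, between the minima at the two ends of the path.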